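Which bonds are made and lost, and between which atoms, in the step `CO/[C:1]([CH:5]=[O:2])=[C:9](\C)[CH3:6]>>CO/[C:1](=[CH:5]/[OH:2])[C:9](C)=[CH2:6]`? A methoxy group sits on C1, next to the aldehyde carbon C5 that carries O2. Two methyl groups sit on C9, and the one built on C6 holds H6. The step drawn here, read from left to right, is a [1,5] sigmatropic shift of hydrogen from a methyl group, cis to the carbonyl group, to the oxygen of an enone or enal, giving a dienol. The reactant is the enal `CO[C:1]([CH:5]=[O:2])=[C:9](C)[CH3:6]`, and the product is the dienol `[CH2:6]=[C:9](C)/[C:1](=[CH:5]\[OH:2])OC`. On the product side O2-H6 is new, and C6-H6 is gone. O2 carries the former H6 as a hydroxyl group on C5, and C6 has become a methylene end on C9. The chain that links C6 to O2 runs through C9, C1 and C5. Along this chain, C6-C9 rises to a double bond and C1-C5 rises to a double bond, while C9-C1 drops to a single bond and C5-O2 drops to a single bond. The class is one in which one molecule becomes another; each reaction energy is the difference between the reactant and the product, each at its lowest located minimum: what the product side has, less what the reactant side has; the level is B3LYP-D3(BJ)/def2-SVP in the gas phase, for geometries and harmonic frequencies too. In electronic energy the reaction energy is 12.3 kcal/mol, with zero-point energy 13.4 kcal/mol: this step's correction comes to +1.1 kcal/mol. Zero-point energy is what vibrations hold even at absolute zero; no molecule is gained or lost here, so the correction reflects stiffer or softer vibrations, not more or fewer of them. Leaving the class aside and counting all 14,077 computed steps in which one molecule becomes another, none larger than 26 non-hydrogen atoms, the correction has a median of 0.0 kcal/mol, and four in five lie between -0.9 kcal/mol and +1.8 kcal/mol; for any such step of a class not counted here the electronic reaction energy stands as the estimate; margin 1.8 kcal/mol. Counting this class alone, 153 steps give a median correction of +0.8 kcal/mol, four in five between +0.5 kcal/mol and +1.0 kcal/mol; the step told here stands over that range. The finer rule puts the reaction energy with zero-point energy of a further step of the class at its electronic reaction energy plus 0.8 kcal/mol, margin 0.3 kcal/mol (how far that range reaches from its median); neither margin says how accurate a reaction energy is at this level: each measures the spread of the correction. This step by the coarser rule: 12.3 kcal/mol unchanged, against 13.4 kcal/mol from the calculation, a gap of 1.1 kcal/mol, inside that rule's margin of 1.8 kcal/mol. With the class's median instead, 12.3 kcal/mol plus 0.8 kcal/mol makes 13.1 kcal/mol, 0.3 kcal/mol away from the computed 13.4 kcal/mol, inside the class's margin of 0.3 kcal/mol; of the two the class's rule lands nearer; since the class's margin is the longer side of the class's range, a step beyond the end nearer the median can still lie inside that margin.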